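Reading `COC(OC)[CH:3]=[CH2:5].C[C:9](=[O:6])[O:1][OH:2]>>COC(OC)[C@@H:3]1[CH2:5][O:2]1.C[C:9]([OH:6])=[O:1]` as drawn, start at the alkene. C5 is a plain methylene end, bearing two hydrogens and no other group. C3 bears one hydrogen and is joined to a carbon that carries two methoxy groups and one hydrogen of its own. That substituent stands on C3 alone, and its two methoxy oxygens sit one carbon away from C3. On the other side, `C[C:9](=[O:6])[O:1][OH:2]` is peracetic acid: C9 bears a methyl group and the carbonyl oxygen O6, and it is also joined to O1. O1 is bonded to O2, and O2 carries H2. Neither peroxide oxygen bears any other group.

The step drawn here, read from left to right, is an epoxidation of an alkene by a peracid (the Prilezhaev reaction).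

Note to self on the bookkeeping, going atom by atom. O2 is the atom handed over. It leaves O1 and ends up bonded to both alkene carbons: C5-O2 forms, C3-O2 forms, and O2-O1 breaks. H2 changes partner as well: O2-H2 breaks and H2-O6 forms. That makes three bonds forming and two breaking, all in the same step. The remaining changes can be read straight from the drawings. C5-C3 drops to a single bond. On the acid side, O1-C9 rises to a double bond and C9-O6 drops to a single bond, so the old carbonyl oxygen O6 becomes the hydroxyl oxygen and O1 becomes the new carbonyl oxygen.

The products are `COC(OC)[C@@H:3]1[CH2:5][O:2]1` and acetic acid, `C[C:9](=[O:1])[OH:6]`. The first of these has a three-membered ring made of two carbons and one oxygen. In the labelled product, that ring is C3, C5 and O2, and C3 is drawn with a defined configuration. The methoxy groups, the carbon that carries them and the methyl group on C9 keep all their bonds from one side of the arrow to the other.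

At B3LYP-D3(BJ)/def2-SVP in the gas phase: electronic energies, counted from the complex of the two partners; a bond's progress is the share made of its change in Wiberg bond order between the path's two ends.

20.0 kcal/mol is the barrier, -54.2 kcal/mol the reaction energy.

At the saddle point C5-O2 measures 2.00 Å (bond order 0.36), C3-O2 measures 2.08 Å (bond order 0.31), H2-O6 measures 1.57 Å (bond order 0.18), O2-H2 measures 1.02 Å (bond order 0.68) and O2-O1 measures 1.85 Å (bond order 0.50).

30%: so far, on the mean, the several forming and breaking bonds have come at the saddle point; over 120 steps of the class, computed alike, the median is 28%, and the middle eight tenths run from 23% to 32%: this step lies inside that span.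

These steps split at their median reaction energy, -52.6 kcal/mol: the more downhill half has its saddle points at a median of 27%, the other half at 29%: in this class the bonds have come less far at the saddle points of the more downhill steps; this step is of the more downhill half.

From class to class: of the 87 classes computed alike, the third whose median reaction energies are the most downhill (-107.9 kcal/mol to -31.5 kcal/mol) has its classes' saddle points at a median of 27%, the middle third 39%, the third at the uphill end (-9.5 kcal/mol to +39.7 kcal/mol) 51%; this step's class, at -52.6 kcal/mol, is of the first third; for related steps textbooks know this direction, the more downhill the earlier the saddle point, as the Hammond postulate.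

Eight of ten or more of the steps of this step's class keep within 5 points of its median; allow for as much on a next step of the class; less far the more downhill that next step is.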